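`Fc1cc(F)cc([C:3](=[O:7])[N-:5][N+:8]#[C:4]c2ccccc2)c1`

Which bonds have to be made, and which have to change, among C3, O7, N5, N8 and C4 in `Fc1cc(F)cc([C:3](=[O:7])[N-:5][N+:8]#[C:4]c2ccccc2)c1>>Fc1cc(F)cc(-[c:3]2[o:7][c:4](-c3ccccc3)[n:8][n:5]2)c1`? As drawn, from left to right, this step is a ring closure of an N-acyl nitrile imine to a 1,3,4-oxadiazole.

How many bonds are new? One: C4-O7 forms. The other three bonds on the list stay in place and change their order: C3-O7, N5-C3 and C4-N8. As drawn, no bond breaks, and no atom enters or leaves, so reactant and product are isomers.

What is the reactant? It is an open chain of five atoms, with O7 at one end and C4 at the other. C3 is the carbonyl carbon and carries O7 as a double bond. C3 also bears a phenyl ring with two fluorine atoms, each meta to the ring carbon joined to C3. N5 stands next to C3 and has a formal negative charge. N8 is bonded to N5 and has a formal positive charge. N8 is triple-bonded to C4, and C4 bears a plain phenyl ring.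

Which ends meet? O7 and C4 are the two ends of the chain, so joining them closes a ring.

What happens to the bonds in that ring? C4-O7 is the new bond. C3-O7 drops to a single bond. N5-C3 rises to a double bond. C4-N8 drops from a triple to a double bond. The formal charges on N5 and N8 are gone.

What is new in the product? It has a five-membered ring of one oxygen, two nitrogens and two carbons, and it carries no formal charge. Each ring carbon keeps its aryl group: C3 the fluorinated one, C4 the plain phenyl ring.

Counted from the reactant at its lowest located minimum; in this class one molecule passes through the saddle point; all at B3LYP-D3(BJ)/def2-SVP, geometries and harmonic frequencies too, as an ideal gas at 298.15 K and 1 atm. The Gibbs free energy of activation is the electronic barrier plus the changes in zero-point energy and thermal enthalpy, plus the entropy term, which is minus the temperature times the change in entropy. In electronic energy 6.8 kcal/mol, in free energy 7.4 kcal/mol: this reaction's correction comes to +0.6 kcal/mol. One molecule keeps its translation and nearly all its rotation: the entropy term alone comes to +1.6 kcal/mol. 97 reactions counted for the class: a median correction of +0.8 kcal/mol, four in five between +0.4 kcal/mol and +1.4 kcal/mol; here it lies inside that range. A margin of 0.6 kcal/mol around the electronic barrier plus 0.8 kcal/mol took in at least four in five of these reactions: keep it for a further reaction. This reaction's own sum, 7.6 kcal/mol, misses the computed 7.4 kcal/mol by 0.2 kcal/mol: inside the margin.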